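I take the drawing as it stands: `CC(=O)N(C)[C@H]1C[C@H:7]2[CH:4]=[N:9][C@@H:2]1[N:1]=[N:5]2>>CC(=O)N(C)[C@H]1C[CH:7]=[CH:4][N:9]=[CH:2]1.[N:5]#[N:1]`. The reacting atoms sit in a bicycle. C2 and C7 are the bridgeheads, and three two-atom bridges join them. One bridge is N1 and N5, joined by a double bond. One is C4 and N9, also joined by a double bond. The third is saturated: a methylene on C7 and a ring carbon on C2. That ring carbon carries the amide nitrogen, which holds a methyl and an acetyl group. So the amide group sits one carbon away from C2. No substituent stands on C7 or C2 themselves, only the ring atoms and a hydrogen each.

Which bonds must go? C7-N5 breaks and N1-C2 breaks. The two nitrogens leave as one molecule, `[N:5]#[N:1]`, and N5-N1 ends as its triple bond. What stays behind is `CC(=O)N(C)[C@@H]1[CH:2]=[N:9][CH:4]=[CH:7]C1`, a six-membered ring. In it C7-C4 rises to a double bond, C2-N9 rises to a double bond, and N9-C4 drops to a single bond.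

As drawn, from left to right, this step is a retro-Diels-Alder loss of dinitrogen from the bicyclic adduct of an azine and an alkene.

Three questions stay open. How high is the saddle point between these two sides? How much energy does the loss of dinitrogen release? How far does each number differ from level to level?

I fix the structures now. The saddle point and the minima on both sides were optimised at B3LYP-D3(BJ)/def2-SVP, and every other level here is a single point on those structures. For the numbers, read every energy as electronic energy at B3LYP-D3(BJ)/def2-SVP in the gas phase unless the sentence names something else, and every barrier as measured from the reactant at its lowest located minimum.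

I start with the climb: the calculation gives a barrier of 7.0 kcal/mol above the reactant at its lowest located minimum, in electronic energy at B3LYP-D3(BJ)/def2-SVP in the gas phase. Between the two sides it finds a reaction energy between the separate, relaxed molecules of the two sides, in electronic energy at B3LYP-D3(BJ)/def2-SVP in the gas phase that comes to -31.2 kcal/mol.

Next I hold the basis set and change the functional. That single point carries a barrier of 10.6 kcal/mol above the reactant at its lowest located minimum, in electronic energy at PBE0-D3(BJ)/def2-SVP//B3LYP-D3(BJ)/def2-SVP in the gas phase. From B3LYP-D3(BJ)/def2-SVP to PBE0-D3(BJ)/def2-SVP//B3LYP-D3(BJ)/def2-SVP the barrier, counted from the reactant at its lowest located minimum, rises by 3.6 kcal/mol; both barriers are in electronic energy in the gas phase. For the two sides I write down a reaction energy between the separate, relaxed molecules of the two sides, in electronic energy at PBE0-D3(BJ)/def2-SVP//B3LYP-D3(BJ)/def2-SVP in the gas phase that comes to -23.0 kcal/mol.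

I keep that functional and change the basis set. Here I note a barrier of 9.7 kcal/mol above the reactant at its lowest located minimum, in electronic energy at PBE0-D3(BJ)/def2-TZVP//B3LYP-D3(BJ)/def2-SVP in the gas phase. From B3LYP-D3(BJ)/def2-SVP to PBE0-D3(BJ)/def2-TZVP//B3LYP-D3(BJ)/def2-SVP the barrier, counted from the reactant at its lowest located minimum, rises by 2.7 kcal/mol; both barriers are in electronic energy in the gas phase. The two sides stand at a reaction energy between the separate, relaxed molecules of the two sides, in electronic energy at PBE0-D3(BJ)/def2-TZVP//B3LYP-D3(BJ)/def2-SVP in the gas phase that comes to -26.8 kcal/mol.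

Another functional on that same basis set comes last. The two sides there show a reaction energy between the separate, relaxed molecules of the two sides, in electronic energy at ωB97M-V/def2-TZVP//B3LYP-D3(BJ)/def2-SVP in the gas phase that comes to -34.4 kcal/mol. The saddle point carries a barrier of 10.2 kcal/mol above the reactant at its lowest located minimum, in electronic energy at ωB97M-V/def2-TZVP//B3LYP-D3(BJ)/def2-SVP in the gas phase. From B3LYP-D3(BJ)/def2-SVP to ωB97M-V/def2-TZVP//B3LYP-D3(BJ)/def2-SVP the barrier, counted from the reactant at its lowest located minimum, rises by 3.2 kcal/mol; both barriers are in electronic energy in the gas phase.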